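The bonds to be made and broken are read from the labels of `COC[C:11]1=[CH:9][C@H:7]2[CH2:2][CH2:4][C@@H:1]1[C:3](C#N)=[C:10]2C#N>>COC[c:11]1[cH:9][cH:7][c:10](C#N)[c:3](C#N)[cH:1]1.[CH2:2]=[CH2:4]`: C7-C2 and C1-C4 break. As drawn, from left to right, this step is a retro-Diels-Alder loss of an alkene from a bicyclooctadiene to an arene. No bond is made between atoms that stand apart in the reactant. The reactant, `COC[C:11]1=[CH:9][C@H:7]2[CH2:2][CH2:4][C@@H:1]1[C:3](C#N)=[C:10]2C#N`, has the bridgehead carbons C1 and C7, each bearing one hydrogen, and three bridges join them, so that each of its rings has six members. One bridge is the double bond between C11 and C9, with C11 bound to C1 and C9 bound to C7; C11 carries the methoxymethyl group and C9 carries one hydrogen. A second bridge is the double bond between C3 and C10, with C3 bound to C1 and C10 bound to C7, and each of these two carbons carries a cyano group. The third bridge is the pair of methylene carbons C2 and C4, with C2 bound to C7 and C4 bound to C1. That bridge becomes ethene, `[CH2:2]=[CH2:4]`, in which C4-C2 rises to a double bond. The six carbons C1, C3, C10, C7, C9 and C11 make up the ring of the arene `COC[c:11]1[cH:9][cH:7][c:10](C#N)[c:3](C#N)[cH:1]1`, with hydrogens on C1, C7 and C9. In that ring C1 lies between C3 and C11, so the methoxymethyl group stands meta to the cyano group on C3 and para to the cyano group on C10. A barrier is counted from the reactant at its lowest located minimum; every barrier here is an electronic energy at B3LYP-D3(BJ)/def2-SVP; the structures are the gas-phase ones throughout, and a solvent model is laid on them in single-point calculations. This step's barrier is 31.4 kcal/mol in the gas phase and 30.8 kcal/mol in a conductor-like polarizable continuum model of toluene: a change of -0.6 kcal/mol. Taking the 158 counted steps of the class together, the same change of medium shifts the barrier by -0.4 kcal/mol in the median, and by -0.6 kcal/mol to -0.1 kcal/mol in eight of ten; this step, itself counted, lies at the lower edge of that span. When a further step of the class is taken up, to get the barrier in the conductor-like model of toluene, take 0.4 kcal/mol off the one in the gas phase; the margin that goes with the estimate is 0.3 kcal/mol, the farthest that the span runs from its median; no error of a continuum model is in that margin, only the spread of the shift; more than half of the median shift is margin here (0.3 kcal/mol of 0.4 kcal/mol): the direction carries to a further step, the size much less so. For the step at hand, 31.4 kcal/mol less 0.4 kcal/mol gives 31.0 kcal/mol, while the conductor-like model of toluene gives 30.8 kcal/mol; the gap, 0.2 kcal/mol, lies inside the margin; without the 0.4 kcal/mol of the rule the gap is 0.6 kcal/mol.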